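`CS[C:3](=[S:6])[O:2][CH2:8][CH2:4]c1ccoc1`

Which bonds does this step make and break, and where does it stand in its class? A furan ring is bonded to C4, the methylene carbon C8 lies next to C4 and is bonded to O2, and C3 carries O2, the thione sulfur S6 and a methylthio group; the reaction as drawn is `CS[C:3](=[S:6])[O:2][CH2:8][CH2:4]c1ccoc1>>CS[C:3]([SH:6])=[O:2].c1cc([CH:4]=[CH2:8])co1`. As drawn, from left to right, this step is a Chugaev elimination. The left side is one molecule, the xanthate ester `CS[C:3](=[S:6])[O:2][CH2:8][CH2:4]c1ccoc1`, in which O2 links C3 to a two-carbon chain, C8 and then C4, ending at the furan ring. C8 bears two hydrogens, and so does C4, one of them being H4. The right side holds two molecules. One is `CS[C:3]([SH:6])=[O:2]`, the methyl ester of dithiocarbonic acid, with a carbonyl oxygen and a thiol group on C3. The other is vinylfuran, `c1cc([CH:4]=[CH2:8])co1`, in which C4 is the vinyl carbon on the ring and C8 is the methylene end. H4 passes from C4 to S6, so the H4-S6 bond is new and the H4-C4 bond is gone. The C8-O2 bond breaks, parting the chain from O2. C4-C8 rises to a double bond, O2-C3 rises to a double bond, and C3-S6 drops to a single bond. Both levels are run on one set of geometries, from B3LYP-D3(BJ)/def2-SVP; the energies are electronic, in the gas phase; reaction energies are differences between the separate, relaxed molecules of the two sides. The reaction energy of this step is 5.2 kcal/mol at B3LYP/def2-SVP, 12.6 kcal/mol at B3LYP-D3(BJ)/def2-SVP: the reaction energy shifts by +7.4 kcal/mol. Over 148 counted steps of this class, shifts run from +5.4 kcal/mol to +10.0 kcal/mol in eight cases of ten, with a median of +7.6 kcal/mol; this step, one of those counted, lies inside that span. Given a further step of the class, the estimate of the reaction energy at B3LYP-D3(BJ)/def2-SVP is the value at B3LYP/def2-SVP plus 7.6 kcal/mol, with a margin of 2.4 kcal/mol, that span's farthest reach from its median; the margin tells how well the one level can stand in for the other in this class, not how accurate either is. This step by the rule: 5.2 kcal/mol plus 7.6 kcal/mol comes to 12.8 kcal/mol, against 12.6 kcal/mol at B3LYP-D3(BJ)/def2-SVP, 0.2 kcal/mol away, inside the margin.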